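`O/[N:5]=[CH:9]/O.C[NH:7][CH2:6]C`

The bonds of this step change in a ring of four atoms at the saddle point, N5, C9, N7 and C6, and the reaction is drawn as `O/[N:5]=[CH:9]/O.C[NH:7][CH2:6]C>>C[NH:7][CH:9](O)[N:5](O)[CH2:6]C`. This step is classed by the bonds that change in it: two carbon-nitrogen bonds form, a carbon-nitrogen bond breaks and a carbon-nitrogen double bond becomes a single bond; the other members are steps that start from two molecules, taken from a public data set and computed anew, that share this pattern. The class takes in which changing bonds share an atom and leaves out all else in a structure; in size the members go up to 10 non-hydrogen atoms. The left-hand molecule has one carbon, C9, double bonded to one nitrogen, N5. C9 carries a hydroxyl group and a hydrogen, and N5 carries the second hydroxyl group. The right-hand molecule is ethylmethylamine, a secondary amine. Its nitrogen, N7, carries a hydrogen, a methyl group and an ethyl group, and the ethyl group is attached through its methylene carbon, C6. Reading across the arrow, N7-C9 forms, joining the amine nitrogen to the carbon of the double bond. C6-N7 breaks, which parts the ethyl group from N7. C6-N5 forms, which joins that ethyl group to N5. C9-N5 drops to a single bond. The product is one open-chain molecule with a new carbon centre: C9 bears a hydroxyl group, a hydrogen and both nitrogens, N7 bears a methyl group and a hydrogen, and N5 bears a hydroxyl group and the ethyl group. The two barriers told here count from the separated molecules; in this class two molecules meet at the saddle point; all at B3LYP-D3(BJ)/def2-SVP in the gas phase, the geometries and harmonic frequencies too. To the electronic barrier is added the change in zero-point energy, the energy that a molecule's vibrations keep even at absolute zero. The electronic barrier of this step, 63.0 kcal/mol, becomes 62.9 kcal/mol with zero-point energy: the correction amounts to -0.1 kcal/mol. 102 steps counted for the class: a median correction of +1.2 kcal/mol, four in five between +0.1 kcal/mol and +1.9 kcal/mol; this step's correction lies under that range. The rule to carry over: electronic barrier plus 1.2 kcal/mol gives the barrier with zero-point energy, within 1.1 kcal/mol for at least four in five counted steps. On this step the rule predicts 64.2 kcal/mol, the calculation finds 62.9 kcal/mol, 1.3 kcal/mol away, outside the margin.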